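`[C:4](#[CH:2])c1c(c(-c2cc(CN3CCN(C)CC3)sc2)ccc1)Cc1ccc2c(c1C)C=CC2.COc1ccc([N:7]=[N+:1]=[N-:9])cc1`

Question: for the step drawn below, what is the barrier, and how long are C2-N9 and C4-N7 at the transition state?

The drawing is `[C:4](#[CH:2])c1c(c(-c2cc(CN3CCN(C)CC3)sc2)ccc1)Cc1ccc2c(c1C)C=CC2.COc1ccc([N:7]=[N+:1]=[N-:9])cc1>>s1c(cc(c1)-c1c(c(-[c:4]2[n:7](-c3ccc(OC)cc3)[n:1][n:9][cH:2]2)ccc1)Cc1ccc2CC=Cc2c1C)CN1CCN(CC1)C`. On the left stands the substrate, with the alkyne C2-C4 on a benzene ring: C2 is the end carbon and carries hydrogen, and C4 is bonded to the ring. The ring carbon beside C4 bears a methylene link to a second benzene ring. The next ring carbon bears a thiophene ring, which carries a methylene link to a methylpiperazine ring. The second reactant is the anisyl azide, with N7 on the anisyl ring, N1 in the middle and N9 at the end of the azide. In the product, N7 carries the anisyl ring, C4 carries the substrate's benzene ring, and C2-N9 and C4-N7 are new bonds in a triazole ring.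

The drawing shows a cycloaddition of an azide to a terminal alkyne that gives the 1,5-triazole.

The forecaster had the structures, the changing bonds, the method and what was asked, and no number. The forecaster reasoned that alkyne and azide must both bend substantially. The forecaster thought the azide would lose much of its linear delocalisation before the new sigma bonds pay back. It judged that the methoxy group would give little electronic help towards an unactivated aryl alkyne. The forecaster reasoned that the benzylic arm would hinder C4, and it judged the approach of C4 to the aryl-bearing N7 the less favourable orientation. That orientation should add a little to the barrier. Contacts between the partners should be partly lost at the transition state, which should raise the barrier slightly. Some contact might remain, since the large substrate could go on touching the anisyl ring. The forecaster expected the unhindered carbon C2 to approach N9 closely and C2-N9 to be the more advanced bond. The forecaster expected C4-N7 to be the longer contact, since the aryl group on C4 should stabilise developing charge or radical character and tolerate a longer distance there.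

Behind energies and coordinates stands OrbMol v2, a neural network potential. The potential mimics ωB97M-V/def2-TZVPD. A small network taught on like steps at the potential's target DFT level corrected geometries and energies alike. Gas-phase electronic energy is meant, measured from the complex of the two partners.

On the question of height, the calculation arrives at a barrier of 24.7 kcal/mol. The blind guess of 24.0 kcal/mol for the barrier lies 0.7 kcal/mol under the calculated value. The step as a whole carries a -62.1 kcal/mol reaction energy from start to end of the path. Just one starting conformer and arrangement of the partners was followed.

Now the geometry. GFN2-xTB yielded charges and Wiberg bond orders. The alkyne and azide bonds show a C2-C4 bond order of 2.53 in the transition state, an N7-N1 bond order of 1.44 and an N1-N9 bond order of 2.06. The new bond C2-N9 has a C2-N9 bond order of 0.31. The product has C2-N9 at 1.36 Å at the end of the path. The optimised saddle point has C2-N9 measuring 2.09 Å. The guess of 2.05 Å for C2-N9 is 0.04 Å shorter than the calculated value.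

The other new bond shows a C4-N7 bond order of 0.20. Its product geometry has C4-N7 measuring 1.36 Å at the path's product end. C2-N9 in the transition state, 2.09 Å, is shorter than C4-N7, 2.21 Å. The blind guess of 2.30 Å for C4-N7 in the transition state is 0.09 Å longer than the calculated value.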